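Let us put the two reactants side by side on the board: `[CH2:1]=[CH2:8]` and `C=N[C:4](=O)[CH2:3]C`. The first is plain ethylene, two methylene carbons, C1 and C8, with nothing but hydrogens on them. In the second, C4 is a carbonyl carbon. It carries the oxygen, it carries a nitrogen that is itself doubly bonded to a terminal methylene group, and it is bonded to C3. C3 is a methylene carbon with a methyl group on its other side. The product is `C=N[C:4](=O)[CH2:8][CH2:1][CH2:3]C`, one molecule.

What has to change between these drawings? C8-C4 forms, C1-C3 forms, and C3-C4 breaks. The ethylene bond C8-C1 drops to a single bond. The two ethylene carbons are thus spliced in between the carbonyl carbon and its former neighbour, and the four reacting atoms make a ring of four at the saddle point.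

What would one expect from the structures alone? The forecaster reasoned that a four-centre arrangement with no metal and no polar leaving group should be costly, since a carbon-carbon single bond and the ethylene double bond would both have to be largely given up before the new bonds pay back. The forecaster thought that the carbonyl carbon could take up electron density from ethylene, so that C8-C4 would be the more advanced of the two new bonds. It reasoned that the ethyl fragment at C3 would find only weak support from its neighbours, so that C1-C3 should stay the longer contact. The forecaster judged that the methyl group on C3 would give no real help, and that unsubstituted ethylene would offer nothing to carry a developing charge.

Now the picture at the saddle point itself. For the four-membered ring the calculation gives C8-C4 at 1.71 Å and C1-C3 at 2.30 Å and C3-C4 at 1.93 Å at the transition state. On the bond to the carbonyl carbon: the forecast of 2.05 Å for C8-C4 is 0.34 Å longer than the calculated value. On the bond to the ethyl carbon: the forecast of 2.30 Å for C1-C3 is exactly the calculated value and counts as a hit.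

How far has each bond come? We need a yardstick here: the charges are IAO charges and the bond orders are of Wiberg's kind, in the IAO basis, at B3LYP-D3(BJ)/def2-SVP on the data set's geometries. By that yardstick C8-C4 has made 66% of its change in bond order at the transition state, and C1-C3 has made 25% of its change in bond order. For the breaking bond, C3-C4 has made 46% of its change in bond order. On the two new bonds side by side: the blind forecast that C8-C4 would be further along than C1-C3 at the transition state holds: at the transition state, C8-C4 is further along than C1-C3. The ethylene unit at this geometry shows a bond order of 1.24 for C8-C1 at the transition state. Where does the saddle point stand between the two sides? In the calculation the three forming and breaking bonds have made 46% of their change in bond order on average, and the saddle point is central.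

Does charge pile up anywhere in the ring? The calculation gives a charge of 0.41 e on C4 at the transition state and a charge of -0.29 e on C3. On the ethylene carbons it gives a charge of -0.29 e on C8 and a charge of -0.10 e on C1.

Only now do we ask how high this sits, and for that we fix our conventions: the level is B3LYP-D3/TZVP in the gas phase and the energies are given in electronic energy, unless something else is named; a barrier is counted from the separate reactants, each as the data set optimised it on its own. The RGD1 data set reports no path followed from this saddle point at a DFT level; it assigned the saddle point to this reaction with a trained classifier; the energies, at B3LYP-D3/TZVP, are the set's own, and the bond orders and charges are ours, at B3LYP-D3(BJ)/def2-SVP on the set's geometries. For the insertion the calculation gives a barrier of 74.8 kcal/mol in electronic energy at B3LYP-D3/TZVP in the gas phase (above the separate reactants, each as the data set optimised it on its own). On the height: the blind forecast of 72.0 kcal/mol for the barrier in electronic energy at B3LYP-D3/TZVP in the gas phase (above the separate reactants, each as the data set optimised it on its own) lies 2.8 kcal/mol under the calculated value. How do the two sides compare? The calculation gives a -23.5 kcal/mol reaction energy in electronic energy at B3LYP-D3/TZVP in the gas phase (between the molecules of the two sides, each as the data set optimised it on its own). For the way back, pulling ethylene out of the chain again, it gives a reverse barrier in electronic energy at B3LYP-D3/TZVP in the gas phase (above the product as the data set optimised it on its own) that comes to 98.3 kcal/mol.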